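Follow the step `CC(=O)OC[C:1]1=[CH:6]CCC[C@H:3]1[N:5]=[N+:2]=[N-:4]>>CC(=O)OC[C:1]1=[CH:3]CCC[C@@H:6]1[N:4]=[N+:2]=[N-:5]` along its path, and state where its transition state lies, how high its barrier is and in what order its bonds change.

The ring of the reactant has six members, all carbon. In `CC(=O)OC[C:1]1=[CH:6]CCC[C@H:3]1[N:5]=[N+:2]=[N-:4]`, C3 bears the azide group, a chain of three nitrogens that is joined to the ring through N5 and ends in N4. Next to C3 stands C1, which carries a methylene group bearing the acetate ester. C1 is drawn double to C6, a ring carbon with one hydrogen, and three ring methylene groups link C6 back to C3. N2 carries the positive formal charge, and N4 carries the negative one.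

In `CC(=O)OC[C:1]1=[CH:3]CCC[C@@H:6]1[N:4]=[N+:2]=[N-:5]`, the chain stands on C6 through N4, and N5 is now its outer end, with the negative formal charge. The ester side chain stays on C1, and C3 is left with one hydrogen. Each side has one stereocentre marked in its drawing: C3 on the left and C6 on the right.

Two bonds to nitrogen are involved: N4-C6 forms and N5-C3 breaks. In the ring, C3-C1 rises to a double bond and C1-C6 drops to a single bond. The step drawn here, read from left to right, is a [3,3]-sigmatropic shift of an allylic azide (Winstein rearrangement). The two sides of this step are mirror images of one molecule, which a drawing without stereo marks does not show: the step is degenerate.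

Three matters stay open from the drawings: the place of the transition state, the height of the barrier and the order of the two changes at nitrogen. Throughout, the bond orders are of Wiberg's kind, in the IAO basis. For the path, unless something else is named, an energy here is an electronic energy at B3LYP-D3(BJ)/def2-SVP in the gas phase, and a barrier is counted from the minimum at the reactant end of the path.

On the climb, watch N4 at C6 and N5 at C3: at 24% of the stretch of the path in which the bonds change the electronic energy at B3LYP-D3(BJ)/def2-SVP in the gas phase is 18.7 kcal/mol above the minimum at the reactant end of the path, with N4-C6 at 2.49 Å (bond order 0.11), N5-C3 at 1.84 Å (0.61).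

Where does the transition state lie? The transition state comes at 49% of the stretch of the path in which the bonds change. Judged by how far the bond changes have come at the transition state, 50% on average (under 40% early, over 60% late), the transition state is central; the per cent of the stretch says where it lies on the way, which is another measure.

How high is the barrier? The calculation gives a barrier of 24.0 kcal/mol in electronic energy above the minimum at the reactant end of the path at B3LYP-D3(BJ)/def2-SVP in the gas phase. Beside it stands a barrier of 26.6 kcal/mol in electronic energy above the minimum at the reactant end of the path at ωB97M-V/def2-TZVP//B3LYP-D3(BJ)/def2-SVP in the gas phase.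

Do the bonds change together or one after the other? Along the path N4-C6 lags behind N5-C3. N5-C3 reaches half of its change at 36% of the stretch of the path in which the bonds change, and N4-C6 reaches half of its change at 64% of that stretch.

Then look again at N4-C6 and N5-C3: at 50% of the stretch of the path in which the bonds change the electronic energy at B3LYP-D3(BJ)/def2-SVP in the gas phase is 24.0 kcal/mol above the minimum at the reactant end of the path, with N4-C6 at 2.19 Å (bond order 0.31), N5-C3 at 2.19 Å (0.30). Here, at 50% of that stretch the path is not yet at its end: the energy there lies 23.7 kcal/mol above the minimum at the product end of the path. The step has a reaction energy in electronic energy between the minima at the two ends of the path at B3LYP-D3(BJ)/def2-SVP in the gas phase that comes to 0.3 kcal/mol.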